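Question: how high is the barrier of the step below, and how far does that number differ from level to level when the structures stay those of one optimisation?

Start from the structures: `O=C/[CH:5]=[CH:9]/[CH:3]=[CH:7]\[CH:4]=[C:2]=[O:1]>>O=C[C@@H:5]1[C:2](=[O:1])[CH:4]=[CH:7][CH:3]=[CH:9]1`. On the left, C2 is the central carbon of a ketene group. It carries O1 and has C4 as its neighbour in the chain. C5 stands at the other end of the conjugated chain, where it carries the formyl group and has C9 as its neighbour. Between these two ends run C4, C7, C3 and C9. C2-C5 is the new bond, and it closes a six-membered ring of C2, C4, C7, C3, C9 and C5. C4-C7 and C3-C9 rise to double bonds. C2-C4, C7-C3 and C9-C5 drop to single bonds. On the right, C2 is the ketone carbon of the ring, with O1 on it, and C5 is a ring carbon that bears the formyl group. As drawn, from left to right, this step is a six-electron ring closure of a dienylketene to a cyclohexa-2,4-dienone.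

The saddle point, with the formyl group s-cis to the C9-C5 bond, and the minima on both sides were optimised at B3LYP-D3(BJ)/def2-SVP in the gas phase. Each other level is a single point on those structures. Two questions are open. Which way does the barrier shift at each of these levels, and by how much? And what is the barrier at each of them?

Throughout, energies are given in electronic energy at B3LYP-D3(BJ)/def2-SVP in the gas phase, unless something else is named, and a barrier is counted from the minimum at the reactant end of the path.

The first single point keeps the basis set of the geometry's own level: in electronic energy in the gas phase, the change from B3LYP-D3(BJ)/def2-SVP to PBE0-D3(BJ)/def2-SVP//B3LYP-D3(BJ)/def2-SVP moves the barrier, counted from the minimum at the reactant end of the path, by 0.8 kcal/mol, which counts as about the same. The second single point uses that basis set as well: in electronic energy in the gas phase, the change from B3LYP-D3(BJ)/def2-SVP to ωB97X-D/def2-SVP//B3LYP-D3(BJ)/def2-SVP raises the barrier, counted from the minimum at the reactant end of the path, by 2.4 kcal/mol. The third brings in another basis set: in electronic energy in the gas phase, the change from B3LYP-D3(BJ)/def2-SVP to ωB97X-D/6-311+G(d,p)//B3LYP-D3(BJ)/def2-SVP raises the barrier, counted from the minimum at the reactant end of the path, by 3.2 kcal/mol. The fourth and last single point stays on that basis set: in electronic energy in the gas phase, the change from B3LYP-D3(BJ)/def2-SVP to M06-2X/6-311+G(d,p)//B3LYP-D3(BJ)/def2-SVP raises the barrier, counted from the minimum at the reactant end of the path, by 2.9 kcal/mol.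

What, then, are the barriers themselves? The geometry's own level has a 6.4 kcal/mol barrier in electronic energy above the minimum at the reactant end of the path at B3LYP-D3(BJ)/def2-SVP in the gas phase. The first single point shows a 5.6 kcal/mol barrier in electronic energy above the minimum at the reactant end of the path at PBE0-D3(BJ)/def2-SVP//B3LYP-D3(BJ)/def2-SVP in the gas phase. The second shows an 8.8 kcal/mol barrier in electronic energy above the minimum at the reactant end of the path at ωB97X-D/def2-SVP//B3LYP-D3(BJ)/def2-SVP in the gas phase. The third has a 9.6 kcal/mol barrier in electronic energy above the minimum at the reactant end of the path at ωB97X-D/6-311+G(d,p)//B3LYP-D3(BJ)/def2-SVP in the gas phase. The fourth has a 9.3 kcal/mol barrier in electronic energy above the minimum at the reactant end of the path at M06-2X/6-311+G(d,p)//B3LYP-D3(BJ)/def2-SVP in the gas phase.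

Now the reaction energies, taken in the same order of levels. The geometry's own level has a reaction energy of -23.4 kcal/mol in electronic energy between the minima at the two ends of the path at B3LYP-D3(BJ)/def2-SVP in the gas phase. The first single point shows a reaction energy of -27.8 kcal/mol in electronic energy between the minima at the two ends of the path at PBE0-D3(BJ)/def2-SVP//B3LYP-D3(BJ)/def2-SVP in the gas phase. The second shows a reaction energy of -27.3 kcal/mol in electronic energy between the minima at the two ends of the path at ωB97X-D/def2-SVP//B3LYP-D3(BJ)/def2-SVP in the gas phase. The third has a reaction energy of -25.5 kcal/mol in electronic energy between the minima at the two ends of the path at ωB97X-D/6-311+G(d,p)//B3LYP-D3(BJ)/def2-SVP in the gas phase. The fourth has a reaction energy of -24.9 kcal/mol in electronic energy between the minima at the two ends of the path at M06-2X/6-311+G(d,p)//B3LYP-D3(BJ)/def2-SVP in the gas phase.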